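In the reaction `CN(C)[C@H]1[C@H](C#N)[C@@H:9]2[CH:2]=[CH:4][C@H:8]1[C:1](=O)[O:3]2>>O=[C:1]=[O:3].CN(C)[C@H]1[C@H](C#N)[CH:9]=[CH:2][CH:4]=[CH:8]1`, the reacting carbon C8 carries one hydrogen, and its saturated ring neighbour carries a dimethylamino group. The reacting carbon C9 likewise carries one hydrogen, and its saturated ring neighbour carries a cyano group; these two substituted carbons are bonded to each other and form one link between C8 and C9. Another link runs through C4 and C2, which share a carbon-carbon double bond, with C4 bonded to C8 and C2 bonded to C9. The remaining link is the ester group: its carbonyl carbon C1 is bonded to C8, and its single-bonded oxygen O3 is bonded to C9. Two bonds break in this step, C8-C1 and C9-O3, and the ester group leaves as carbon dioxide, in which O3-C1 rises to a double bond. In the carbon ring left behind, C8-C4 and C2-C9 rise to double bonds and C4-C2 drops to a single bond; C8 and C9 now bear one hydrogen each besides their ring bonds.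

The numbers of 34 reactions of our own computing, each, as drawn, a retro-Diels-Alder loss of carbon dioxide from the bicyclic adduct of a 2-pyrone and an alkene, stand together on a card (a summary in numbers, counted over reactions of one class) of this reaction's class; they all start from the adduct of 2-pyrone and an (E)-1,2-disubstituted alkene. The setting: electronic energy, ωB97M-V/def2-TZVP//B3LYP-D3(BJ)/def2-SVP, the gas phase; a barrier is measured from the minimum at the reactant end of the path. The card's barriers: median 39.5 kcal/mol; eight in ten from 38.1 kcal/mol to 40.4 kcal/mol. Estimating each member by the median of all the others gives a mean absolute error of 0.8 kcal/mol, and 94% of the members come out within two kcal/mol. For this reaction, left out of the count, the card says 39.4 kcal/mol. Computed for this reaction itself, the barrier is 41.0 kcal/mol. Held against the range that eight in ten of the card's barriers fill, this barrier lies over its upper end. At 1.6 kcal/mol too low, the estimate's miss is larger than the card's mean error of 0.8 kcal/mol. At the saddle point, C8-C1 spans 1.77 Å to 1.81 Å over the card's middle eight tenths, is estimated at 1.78 Å and calculated at 1.80 Å; C9-O3 spans 2.15 Å to 2.21 Å over the card's middle eight tenths, is estimated at 2.18 Å and calculated at 2.17 Å.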